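Notes to self on the ring closure of `[H]/N=C(/C)[C:8](=[C:5]=C)[N:3]=[CH2:9]`. The bonds change within a ring of four atoms at the saddle point: C9, N3, C8 and C5. Labelled, the step is `[H]/N=C(/C)[C:8](=[C:5]=C)[N:3]=[CH2:9]>>[H]/N=C(/C)[C:8]1=[N:3][CH2:9][C:5]1=C`.

Reading the reactant as drawn: C8 carries three things. One is the imine carbon with its methyl group, which stays a spectator. The other two are the cumulated diene, attached through C5, and the nitrogen N3, which is double-bonded to the methylene carbon C9. The chain C9, N3, C8, C5 is open in the reactant, and its two ends are unbonded. In the product `[H]/N=C(/C)[C:8]1=[N:3][CH2:9][C:5]1=C` the ends are joined: C9-C5 forms. C8-C5 drops to a single bond, C8-N3 rises to a double bond, and C9-N3 drops to a single bond. The outer methylene group on C5 keeps its double bond and ends up outside the product ring. So one bond is made, none is broken outright, and three bonds shift their order.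

The saddle point and the minima on both sides of it were optimised at B3LYP-D3(BJ)/def2-SVP in the gas phase. Every other level enters as a single point on those structures.

Questions to keep open while reading on. How high is the barrier at the level that gave the structures? What do the other levels give for the same set of structures? Does the dispersion term move the number? Which way does the barrier go on changing to each of the two levels with the other basis set?

Convention before any number: energies are given in electronic energy at B3LYP-D3(BJ)/def2-SVP in the gas phase, unless something else is named, and a barrier is counted from the minimum at the reactant end of the path.

Barriers to start with, taking the levels one name after another: keeping the structures of the saddle point and of the minima on both sides as B3LYP-D3(BJ)/def2-SVP gave them, the barrier in electronic energy above the minimum at the reactant end of the path in the gas phase is 30.5 kcal/mol at B3LYP-D3(BJ)/def2-SVP, 30.5 kcal/mol at B3LYP/def2-SVP, 32.1 kcal/mol at M06-2X/def2-TZVP and 30.4 kcal/mol at ωB97M-V/def2-TZVP.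

Now the reaction energies, in the same sequence of levels. At the level of the structures the calculation gives a reaction energy of -7.8 kcal/mol in electronic energy between the minima at the two ends of the path at B3LYP-D3(BJ)/def2-SVP in the gas phase. With the dispersion term left out it gives a reaction energy of -8.0 kcal/mol in electronic energy between the minima at the two ends of the path at B3LYP/def2-SVP//B3LYP-D3(BJ)/def2-SVP in the gas phase. Next comes a reaction energy of -8.7 kcal/mol in electronic energy between the minima at the two ends of the path at M06-2X/def2-TZVP//B3LYP-D3(BJ)/def2-SVP in the gas phase. The fourth value is a reaction energy of -10.8 kcal/mol in electronic energy between the minima at the two ends of the path at ωB97M-V/def2-TZVP//B3LYP-D3(BJ)/def2-SVP in the gas phase.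

Then the shifts of the barrier against the level of the structures. As for dispersion, at B3LYP-D3(BJ)/def2-SVP, in electronic energy, the D3(BJ) dispersion term moves the barrier, counted from the minimum at the reactant end of the path, by 0.1 kcal/mol, which counts as about the same. For the next level, the calculation says that going from B3LYP-D3(BJ)/def2-SVP to M06-2X/def2-TZVP//B3LYP-D3(BJ)/def2-SVP, in electronic energy in the gas phase, raises the barrier, counted from the minimum at the reactant end of the path, by 1.6 kcal/mol. For the remaining level, going from B3LYP-D3(BJ)/def2-SVP to ωB97M-V/def2-TZVP//B3LYP-D3(BJ)/def2-SVP, in electronic energy in the gas phase, moves the barrier, counted from the minimum at the reactant end of the path, by 0.0 kcal/mol, which counts as about the same.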